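`CC(C)[N+:2]([BH3-:1])=[C:9](C)C>>CC(C)[N:2]([BH2:1])[CH:9](C)C`

`C[C:9](C)=[N+:2](C1OCCO1)[BH3-:1]>>C[CH:9](C)[N:2](C1OCCO1)[BH2:1]`

The two reactions drawn here belong to one class: read from left to right, each is a hydride shift from boron to carbon in the Lewis adduct of a borane and an imine.

In both reactions the reacting core is the same: B1 carries three hydrogens, H1 among them, and is bonded to N2, and N2 is joined by a double bond to C9, which bears two methyl groups. As drawn, N2 has a formal positive charge and B1 a formal negative charge. In each reaction the H1-C9 bond forms, the B1-H1 bond breaks, and C9-N2 drops to a single bond. The one group that is changed is the third substituent on N2, an atom that takes part in neither the bond that forms nor the bond that breaks and is bonded to both B1 and C9. In the isopropyl member this substituent is an isopropyl group, joined through its central carbon. In the 1,3-dioxolan-2-yl member it is a 1,3-dioxolan-2-yl group. That group is a five-membered ring of three carbons and two oxygens, joined through the carbon between the two oxygens. Each product is neutral as drawn, with B1 holding two hydrogens and C9 holding the former H1 and two methyl groups. The product of the isopropyl member has two isopropyl groups on N2; the product of the 1,3-dioxolan-2-yl member has one isopropyl group and the ring.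

Every barrier below is an electronic energy in the gas phase; the energies at both levels rest on the geometries optimised at B3LYP-D3(BJ)/def2-SVP; a gap is called only where it is larger than 1.0 kcal/mol; for either member a barrier is the height above the reactant at its lowest located minimum.

At M06-2X/def2-TZVP the barrier is 24.9 kcal/mol for the isopropyl member and 21.5 kcal/mol for the 1,3-dioxolan-2-yl member: the 1,3-dioxolan-2-yl member has the lower one, by 3.4 kcal/mol.

For the isopropyl member the barrier at ωB97M-V/def2-TZVP is 24.8 kcal/mol, for the 1,3-dioxolan-2-yl member it is 20.8 kcal/mol, a gap of 4.0 kcal/mol with the 1,3-dioxolan-2-yl member as the lower.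

From M06-2X/def2-TZVP to ωB97M-V/def2-TZVP the isopropyl member's barrier moves by -0.1 kcal/mol and the 1,3-dioxolan-2-yl member's by -0.7 kcal/mol; the gap, the 1,3-dioxolan-2-yl member's barrier less the isopropyl member's, goes from -3.4 kcal/mol to -4.0 kcal/mol: a move of 0.6 kcal/mol.

Over 115 counted pairs, made of 80 reactions of this class, the same change of level moves a barrier by 0.5 kcal/mol in the median and a pair's gap by 0.4 kcal/mol, sizes without sign; eight of ten gaps move by 0.8 kcal/mol or less; where the gap is called at M06-2X/def2-TZVP, in 73 pairs, the order holds at ωB97M-V/def2-TZVP in 70, turns in none and is too close to call in 3; this pair is among those counted.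

With a further pair of the class in view, carry the gap over from M06-2X/def2-TZVP to ωB97M-V/def2-TZVP unchanged and allow 0.8 kcal/mol, which covers eight cases of ten; a single barrier moves further, though by less than twice as much: 0.5 kcal/mol in the median against 0.4 kcal/mol; these numbers leave aside how near either level comes to the truth.

For this pair the gap's move is 0.6 kcal/mol: within the 0.8 kcal/mol of eight in ten; the 1,3-dioxolan-2-yl member has the lower barrier at M06-2X/def2-TZVP and at ωB97M-V/def2-TZVP alike: the order holds.

How often such an estimate holds was counted on some computed cases of the class; for further cases it may hold less often.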